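In `C=[C:9]([O:1]C)/[CH:8]=[CH:2]\C#N>>C=[C:9]=[CH:8][CH:2](C#N)[O:1]C`, a methoxy group sits on C9 through O1, a cyano group sits on C2, and C8 between them bears one hydrogen. The class of this step gathers steps that start from one molecule, drawn from two public data sets and recomputed at one level, in each of which, as here, a carbon-oxygen bond forms, a carbon-oxygen bond breaks, a carbon-carbon single bond becomes a double bond and a carbon-carbon double bond becomes a single bond. The class takes in which changing bonds share an atom and leaves out all else in a structure; in size the members go up to 10 non-hydrogen atoms. The reactant is an open-chain molecule in which C9 is double-bonded to a methylene end and singly bonded to O1 and C8. Counted along the chain, the atoms run from the methylene end through C9, C8 and C2 to the cyano group. C8 and C2 share a double bond, drawn with C9 and the cyano group cis to each other, and C2 bears one hydrogen besides the cyano group. In this step the methoxy group changes carbon: C9-O1 breaks and C2-O1 forms, with C8 lying between the two sites. C8-C2 drops to a single bond, and C9-C8 rises to a double bond. At the saddle point the reacting atoms O1, C9, C8 and C2 form a ring of four atoms. In the product C9 stands between two double bonds, one to the methylene end and one to C8, and C2 is a saturated carbon bearing one hydrogen, the cyano group and the methoxy group. One level throughout, B3LYP-D3(BJ)/def2-SVP, geometries and harmonic frequencies included; 298.15 K, an ideal gas at 1 atm; in this class one molecule passes through the saddle point; each barrier is taken from the minimum at the reactant end of the path. Three terms lead from the electronic barrier to the free energy of activation: zero-point energy, thermal enthalpy, and minus the temperature times the entropy, each as a change. This step's barrier is 83.9 kcal/mol in electronic energy and 80.0 kcal/mol in free energy: a correction of -3.9 kcal/mol. By itself the entropy term is -0.2 kcal/mol: on one molecule's way to the saddle point, translation and nearly all rotation stay as they were. Counted over 284 of the class's steps, the correction has a median of -2.2 kcal/mol; the middle four fifths reach from -3.3 kcal/mol to -0.7 kcal/mol; the step told here lies under that range. With 2.2 kcal/mol taken off, the electronic barrier met the barrier in free energy within 1.5 kcal/mol in at least four of five counted steps; the same serves for a further step of the class. Here: 83.9 kcal/mol less 2.2 kcal/mol leaves 81.7 kcal/mol, against 80.0 kcal/mol computed: 1.7 kcal/mol apart, outside the margin.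

How often such an estimate holds was counted on some computed cases of the class; for further cases it may hold less often.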